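The question: in `CC(C)(C)/[CH:1]=[CH:2]/[CH+]/[CH:9]=[CH:7]/C>>CC(C)(C)[C@@H:1]1[C@@H:7](C)[CH+:9]C=[CH:2]1`, C7-C1 has to form while C7-C9 and C2-C1 each lose a double bond, so what does this step do to the structure, and what barrier does the calculation give for it?

As drawn, from left to right, this step is a 4 pi electrocyclic ring closure of a pentadienyl cation.

The reactant is an open chain of five carbons, running C1, C2, an unlabelled middle carbon, C9 and C7, and it carries one positive charge. As drawn, that charge stands on the middle carbon, with a double bond on either side of it: one joins C1 and C2, the other joins C9 and C7. Both double bonds are drawn with the E configuration. The two ends of the chain carry different groups. C1 bears a tert-butyl group and one hydrogen, while C7 bears a methyl group and one hydrogen. C2, C9 and the middle carbon each bear one hydrogen. Reactant and product are isomers, and each is a single cation.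

The one bond that forms is C7-C1, between the two ends of the chain, so a five-membered ring closes. C7-C9 drops to a single bond, and C2-C1 drops to a single bond. The step breaks no bond.

New in the product are the ring and two adjacent stereocentres, C1 with its tert-butyl group and C7 with its methyl group, each now bearing four single bonds. The one double bond of the product joins C2 to the middle carbon, and the positive charge is drawn on C9, the ring neighbour of C7.

Barriers from the reactant at its lowest located minimum, in electronic energy, in the gas phase, on geometries optimised at B3LYP-D3(BJ)/def2-SVP.

From B3LYP-D3(BJ)/def2-SVP to B3LYP-D3(BJ)/def2-TZVP this step's barrier goes from 17.7 kcal/mol to 18.9 kcal/mol: by +1.2 kcal/mol.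

Among the 188 steps of its class computed alike the median move is 0.0 kcal/mol; between -0.8 kcal/mol and +0.4 kcal/mol lie eight of ten: this step lies over the upper end of that span.

Between B3LYP-D3(BJ)/def2-SVP and B3LYP-D3(BJ)/def2-TZVP the class's median move is small, 0.0 kcal/mol: on a next step of this class computed alike it is the allowance that counts: 0.8 kcal/mol around the barrier at B3LYP-D3(BJ)/def2-SVP with the median added, as in eight of ten or more of these steps.

For this step the sum did not come within the allowance: 17.7 kcal/mol, 1.2 kcal/mol from its barrier at B3LYP-D3(BJ)/def2-TZVP; without the median added the miss is 1.2 kcal/mol; this step is itself among the 188 steps counted.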